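In `O=c1[nH]c(=O)n([C@H]2C[C@H](O)[C@@H](CO)O2)cc1[C:8](Cl)=[CH2:7].C1CC[CH:3]CC1>>O=c1[nH]c(=O)n([C@H]2C[C@H](O)[C@@H](CO)O2)cc1[C:8](Cl)[CH2:7][CH:3]1CCCCC1`, one bond has to be made, C7-C3, and none is broken. C7-C8 becomes single. In kind, the step is an attack of a carbon radical at the unsubstituted end of a vinyl arene. C7 is the terminal methylene carbon of the substrate and carries two hydrogens; its one neighbour other than hydrogen is C8. C8 carries a chlorine atom and is joined to a ring carbon. That ring is six-membered, with two nitrogen atoms and two carbonyl groups, and one of its nitrogen atoms bears a five-membered sugar ring with a hydroxyl and a hydroxymethyl group. C3 is the radical carbon of the cyclohexyl radical, a ring carbon with one hydrogen. In the product, C7 is a methylene group between C3 and C8, and C8, bearing chlorine and the ring, is the radical carbon. How far apart do C3 and C7 stand at the saddle point? How does C7-C8 there compare with the two sides? The computed structure shows a C7-C3 distance of 2.39 Å at the saddle point, against C7-C3 measuring 1.54 Å in the path's last minimum. The drawn double bond shows C7-C8 at 1.33 Å at the path's reactant end, C7-C8 measuring 1.35 Å in the transition structure and C7-C8 measuring 1.49 Å at the path's product end. How high is the barrier for this addition, and where does the step come out in energy? For the energies, gas-phase electronic energy is meant, measured from the complex of both partners. Both energies and geometries were obtained with OrbMol v2, which is a neural network potential. The calculation returns a 5.0 kcal/mol barrier for the addition. The step closes with a reaction energy that comes to -34.1 kcal/mol between the path's two minima. The start is one located arrangement of the partners, in one conformer, which need not be the lowest. The potential imitates ωB97M-V with def2-TZVPD.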